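Start with the drawn structures. The hydrogen member is `C[c:2]1[cH:7][n:9]o[c:4]1N`, a five-membered ring holding an oxygen and the nitrogen N9 side by side. C4 is bonded to that oxygen and carries an amino group. C2 carries a methyl group. C7 stands between C2 and N9. In the product `C[C:2]1=[CH:7][N:9]2O[C:4]12N` the new bond C4-N9 forms across the ring, giving a three-membered ring fused to a four-membered one. The labelled reaction is `C[c:2]1[cH:7][n:9]o[c:4]1N>>C[C:2]1=[CH:7][N:9]2O[C:4]21N`.

The amino member, `C[c:2]1[c:7](N)[n:9]o[c:4]1N`, goes to `C[C:2]1=[C:7](N)[N:9]2O[C:4]12N` by the same change. The one difference is the group on C7: an amino group in place of hydrogen. C7 itself takes no new bond. It is the direct neighbour of N9, one end of the bond that forms.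

From the structures alone, a forecaster expected the extra amino group to act in two opposed ways. It reasoned that the group would steady the flat starting ring, a help that would have to be given back on the way up. It also reasoned that the group would push electron density through C7 onto N9, and that N9 would then reach C4 more readily. The forecaster thought the group would also steady the double bond of the product. The forecaster pictured a transition state close to the product and concluded that the second effect should outweigh the first. The amino member was expected to have the lower barrier, by a margin that should stay small.

For the energies, the level is ωB97M-V/def2-TZVP//B3LYP-D3(BJ)/def2-SVP in the gas phase and the energies are given in electronic energy, unless something else is named; a barrier is counted from the minimum at the reactant end of the path. On which member sits where, the blind forecast that the amino member would have the lower barrier holds: the barrier in electronic energy above the minimum at the reactant end of the path at ωB97M-V/def2-TZVP//B3LYP-D3(BJ)/def2-SVP in the gas phase for the hydrogen member, 77.8 kcal/mol, is higher than that for the amino member, 72.2 kcal/mol. As for the size of the gap, the blind forecast of 2.0 kcal/mol for the gap by which the amino member would lie below the other, both barriers taken in electronic energy above the minimum at the reactant end of the path at ωB97M-V/def2-TZVP//B3LYP-D3(BJ)/def2-SVP in the gas phase, came out 3.6 kcal/mol too small. Put directly, the barrier in electronic energy above the minimum at the reactant end of the path at ωB97M-V/def2-TZVP//B3LYP-D3(BJ)/def2-SVP in the gas phase of the amino member lies 5.6 kcal/mol below that of the hydrogen member.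

Now the two transition states. For what follows, bond orders are Wiberg bond orders in the IAO basis and charges are IAO charges, at B3LYP-D3(BJ)/def2-SVP. The group stands next to N9. At that atom, the charge on N9 at the transition state of the hydrogen member, -0.31 e, is more positive than that at the transition state of the amino member, -0.34 e. For the forming bond and its carbon end, the two members are about the same in the share of its change in bond order that C4-N9 has made and the charge on C4, all at the transition state. Along the path, the transition state is central in both members. At the far end of the step, the reaction energy in electronic energy between the minima at the two ends of the path at ωB97M-V/def2-TZVP//B3LYP-D3(BJ)/def2-SVP in the gas phase for the amino member, 63.2 kcal/mol, is lower than that for the hydrogen member, 65.2 kcal/mol.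

The geometry's own level can be asked as well. There the hydrogen member has a barrier of 80.9 kcal/mol in electronic energy above the minimum at the reactant end of the path at B3LYP-D3(BJ)/def2-SVP in the gas phase for the hydrogen member. The amino member has a barrier of 74.7 kcal/mol in electronic energy above the minimum at the reactant end of the path at B3LYP-D3(BJ)/def2-SVP in the gas phase for the amino member.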